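`C=C/[CH:8]=[N+:6](\C)[CH2-:5].C1CC1[C:2]#[CH:4]>>C=C[C@@H:8]1[N:6](C)[CH2:5][CH:4]=[C:2]1C1CC1`

`C/[N+:6]([CH2-:5])=[CH:8]\[C:9](C)=O.C1CC1[C:2]#[CH:4]>>C[N:6]1[CH2:5][CH:4]=[C:2](C2CC2)[C@H:8]1[C:9](C)=O`

Taken from left to right as drawn, each of the two reactions is a 1,3-dipolar cycloaddition of an azomethine ylide to an alkyne.

The one change between the two structures is the group on C8: the vinyl member carries a vinyl group there, the acetyl member an acetyl group, bound through its carbonyl carbon C9. The left-hand side of each reaction holds two separate molecules. One is the ylide, a chain of C8, N6 and C5, with a methyl group on N6, a double bond between C8 and N6, a formal positive charge on N6 and a formal negative charge on C5. The other is the alkyne, with a triple bond between C2 and C4, a cyclopropyl group on C2 and a hydrogen on C4. The right-hand side of each holds one molecule, with a ring of five atoms: C8, N6, C5, C4 and C2. Two bonds are new, C8-C2 and C5-C4. C2-C4 drops to a double bond, C8 and N6 are joined by a single bond, and the formal charges are gone. No pair of atoms loses its connection. In both members the changed group sits on C8 on each side, an atom that takes on the new bond to C2 and gives up its double bond to N6.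

Neither the kind of energy nor the medium changes: each number is an electronic reaction energy in the gas phase; a difference of 1.0 kcal/mol or less is too close to call; above that, the lower reaction energy is the more negative or less positive one; one definition serves both members: right-hand side less left-hand side, taken between the separate, relaxed molecules of the two sides; structures are not part of the comparison: reactants and products are those optimised at B3LYP-D3(BJ)/def2-SVP for both levels.

At B3LYP-D3(BJ)/def2-SVP the reaction energy of the vinyl member is -77.4 kcal/mol and that of the acetyl member -71.3 kcal/mol: a difference of 6.1 kcal/mol, and the vinyl member lies lower.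

The vinyl member's reaction energy at B3LYP-D3(BJ)/def2-TZVP amounts to -70.2 kcal/mol, the acetyl member's to -64.0 kcal/mol; the difference comes to 6.2 kcal/mol, and the lower value belongs to the vinyl member.

The difference, the acetyl member's reaction energy less the vinyl member's, is what a formal exchange would cost or give: the acetyl member's reaction forwards together with the vinyl member's backwards.

The shifts from B3LYP-D3(BJ)/def2-SVP to B3LYP-D3(BJ)/def2-TZVP are +7.2 kcal/mol (the vinyl member) and +7.3 kcal/mol (the acetyl member); the difference between the two changes by 0.1 kcal/mol, from +6.1 kcal/mol to +6.2 kcal/mol.

For 876 counted pairs from 582 reactions of the class, one reaction energy shifts by 7.4 kcal/mol and a pair's difference by 0.4 kcal/mol (median sizes); in eight pairs out of ten the difference changes by 0.9 kcal/mol at most; for the 763 pairs that can be ranked at B3LYP-D3(BJ)/def2-SVP, the ranking at B3LYP-D3(BJ)/def2-TZVP is the same in 738, reversed in none and too close to call in 25; this pair is one of the pairs counted for the class.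

For a pair of the class that was not counted, estimate the difference at B3LYP-D3(BJ)/def2-TZVP by the one at B3LYP-D3(BJ)/def2-SVP; eight times out of ten the two lie within 0.9 kcal/mol; of the 763 ranked pairs the ranking survives in 738; one reaction energy alone shifts by 7.4 kcal/mol in the median, at least double the 0.4 kcal/mol of a difference; whether either level is right in itself, these counts do not say.

This pair's own difference changes by 0.1 kcal/mol between the two settings, within the rule's 0.9 kcal/mol; the vinyl member stays the lower member, at B3LYP-D3(BJ)/def2-SVP and at B3LYP-D3(BJ)/def2-TZVP.

How often such an estimate holds was counted on some computed cases of the class; for further cases it may hold less often.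

On the same geometries the more reliable ωB97M-V/def2-TZVP gives reaction energies of -83.2 kcal/mol for the vinyl member and -75.5 kcal/mol for the acetyl member.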